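What the forecaster could see was limited to the drawn structures, the list of bonds that change, and the level and medium of the intended calculation. No energy, no length and no bond order was available to it. The reaction as drawn is `N#C[CH2:9][CH3:5].O=[C:4]=[NH:8]>>N#C[CH:9]=[CH2:5].O=[CH:4][NH2:8]`. The two reactants are `[CH3:5][CH2:9]C#N` and `[NH:8]=[C:4]=O`, and the products are `[CH2:5]=[CH:9]C#N` and `[NH2:8][CH:4]=O`. Two hydrogen atoms change hands. H9-C9 breaks and C4-H9 forms; H5-C5 breaks and N8-H5 forms. C9 carries the cyano group, and C5 is the methyl carbon next to it. The six reacting atoms C9, H9, C4, N8, H5 and C5 make up a ring at the transition state.

The forecaster reasoned that removing two hydrogen atoms from a saturated carbon-carbon unit would cost a great deal. It reasoned that adding them to the carbon-nitrogen double bond would repay only part of that cost. From this imbalance the forecaster inferred that the transition state would be late, with the breaking bonds stretched and the forming bonds fairly short. The forecaster argued further that the polarity of the two transfers should be mismatched. In the forecaster's view the hydrogen next to the cyano group was the proton-like one, while it pictured the carbon receiving that hydrogen as wanting a hydride. The forecaster thought the methyl hydrogen the better hydride donor, although it would go to nitrogen. The forecaster concluded that this mismatch, the moving of two hydrogens at once in a ring, and the unfavourable balance should raise the barrier. For the geometry it expected a stretched H9-C9 and a contracted N8-H5.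

Now the geometry of the saddle point. The calculation gives lengths of 1.39 Å for C4-H9 and 1.24 Å for N8-H5 and 1.34 Å for H9-C9 and 1.45 Å for H5-C5 at the transition state. For what comes next, by bond order is meant the Wiberg bond order in the IAO basis, by charge the IAO charge, at B3LYP-D3(BJ)/def2-SVP on the data set's geometries. On the two breaking bonds the calculation finds that the bond order of H9-C9 at the transition state, 0.50, is larger than that of H5-C5, 0.39. On the two forming bonds it finds that the bond order of N8-H5 at the transition state, 0.51, is larger than that of C4-H9, 0.40. The two bonds that keep their atoms joined on both sides show a C9-C5 bond order of 1.28 at the transition state and an N8-C4 bond order of 1.57. Over the whole ring, the four forming and breaking bonds have made 52% of their change in bond order on average. For the pair of bonds that share H5, H5-C5 and N8-H5 are about equally far along at the transition state.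

The energies need a convention: energies are given in electronic energy at B3LYP-D3/TZVP in the gas phase, unless something else is named, and a barrier is counted from the separate reactants, each as the data set optimised it on its own. The energies are the RGD1 data set's own, at B3LYP-D3/TZVP; the set assigned the saddle point to this reaction with a trained classifier and reports no path followed from it at a DFT level; bond orders and charges are ours, at B3LYP-D3(BJ)/def2-SVP on the data set's geometries. The calculation gives a 66.6 kcal/mol barrier in electronic energy at B3LYP-D3/TZVP in the gas phase (above the separate reactants, each as the data set optimised it on its own). Between the two sides it gives a reaction energy of 13.7 kcal/mol in electronic energy at B3LYP-D3/TZVP in the gas phase (between the molecules of the two sides, each as the data set optimised it on its own). For the back reaction it gives a reverse barrier of 52.9 kcal/mol in electronic energy at B3LYP-D3/TZVP in the gas phase (above the separate products, each as the data set optimised it on its own).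

The verdicts can be taken item by item. On the height of the barrier: the blind forecast of 48.0 kcal/mol for the barrier in electronic energy at B3LYP-D3/TZVP in the gas phase (above the separate reactants, each as the data set optimised it on its own) lies 18.6 kcal/mol under the calculated value. On the position of the transition state: the blind forecast that the transition state would be late does not hold: the transition state is central. On the bond between nitrogen and the methyl hydrogen: the blind forecast of 1.33 Å for N8-H5 at the transition state is 0.09 Å longer than the calculated value and counts as a hit. On the bond between the cyano-bearing carbon and its hydrogen: the forecast of 1.40 Å for H9-C9 is 0.06 Å longer than the calculated value and counts as a hit.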